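`CC(C)(C)[C:11]1=[C:4](C)[CH2:9][CH:1]=[CH:8][CH2:10]1`

C9 and C10 are the ring carbons that carry H9 and H10, and each also carries a second hydrogen. They stand opposite each other in the ring, linked through C1 and C8 on one side and through C4 and C11 on the other. A methyl group sits on C4, next to C9, and a tert-butyl group sits on C11, next to C10, so neither group stands on a carbon that carries H9 or H10. The ring double bonds as drawn are C11-C4 and C1-C8.

The reaction as drawn is `CC(C)(C)[C:11]1=[C:4](C)[CH2:9][CH:1]=[CH:8][CH2:10]1>>CC(C)(C)[c:11]1[c:4](C)[cH:9][cH:1][cH:8][cH:10]1.[H][H]`. As drawn, from left to right, this step is a loss of dihydrogen from a cyclohexa-1,4-diene to an arene. As drawn, H10-H9 forms, while H10-C10 and C9-H9 break.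

What should happen, judging from these structures alone? The forecaster reasoned that one cyclic transfer would carry both hydrogens off in a single stage through one transition state. No intermediate was expected. The forecaster expected a steep climb because both hydrogens would have to leave from the same face. It reasoned that the carbon-hydrogen bonds would lengthen before the hydrogen-hydrogen bond gained strength, and it expected C9-H9 to change before H10-H9. The forecaster judged that both hydrogens would be roughly midway off their carbons at the transition state, so that point should lie central on the path.

Now the calculation takes over. What follows is electronic energy at B3LYP-D3(BJ)/def2-SVP in the gas phase wherever nothing else is named, with each barrier counted from the minimum at the reactant end of the path. By bond order is meant the Wiberg bond order in the IAO basis, by charge the IAO charge.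

Where does the transition state lie? The transition state lies at 35% of the stretch of the path in which the bonds change. The atoms to look at there are H9, H10, C9 and C10: at 35% of the stretch of the path in which the bonds change the electronic energy at B3LYP-D3(BJ)/def2-SVP in the gas phase is 43.3 kcal/mol above the minimum at the reactant end of the path, with H10-H9 at 1.03 Å (bond order 0.43), H10-C10 at 1.50 Å (0.46), C9-H9 at 1.50 Å (0.46). The blind forecast that the transition state would be central holds: judged by how far the bond changes have come at the transition state, 48% on average (under 40% early, over 60% late), the transition state is central; the per cent of the stretch says where it lies on the way, which is another measure.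

How high is the barrier? The calculation gives a 46.7 kcal/mol barrier in electronic energy above the minimum at the reactant end of the path at ωB97M-V/def2-TZVP//B3LYP-D3(BJ)/def2-SVP in the gas phase. Beside it stands a 43.3 kcal/mol barrier in electronic energy above the minimum at the reactant end of the path at B3LYP-D3(BJ)/def2-SVP in the gas phase. The blind forecast of 42.0 kcal/mol for the barrier in electronic energy above the minimum at the reactant end of the path at B3LYP-D3(BJ)/def2-SVP in the gas phase was 1.3 kcal/mol too low, which counts as a hit.

Do C9-H9 and H10-C10 change one after the other? Along the path C9-H9 and H10-C10 change together.

And C9-H9 set against H10-H9? The blind forecast that C9-H9 would change before H10-H9 along the path has the numbers leaning in its favour: they put C9-H9 ahead in bond-order change at the transition state, though not by enough on every measure for a firm call.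

Then look again at H10-H9, H10-C10 and C9-H9: at 94% of the stretch of the path in which the bonds change the electronic energy at B3LYP-D3(BJ)/def2-SVP in the gas phase is 19.8 kcal/mol above the minimum at the reactant end of the path, with H10-H9 at 0.77 Å (bond order 0.93), H10-C10 at 2.10 Å (0.05), C9-H9 at 2.09 Å (0.05). At 94% of that stretch the path is not yet at its end: the energy there lies 23.9 kcal/mol above the minimum at the product end of the path. The step carries a -4.1 kcal/mol reaction energy in electronic energy between the minima at the two ends of the path at B3LYP-D3(BJ)/def2-SVP in the gas phase. The blind forecast that the path would run in one stage holds: the path has a single stage.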